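Let us put the molecule on the board and read it before we reach for anything else. We draw `N#CC[C@@H]1C=CCS1(=O)=O`: a five-membered ring that holds one sulfur and four carbons, with two oxygens on the sulfur and one double bond in the ring. Now we write the labels on: `N#CC[C@@H:7]1[CH:2]=[CH:5][CH2:8][S:1]1(=O)=O`. S1 is bonded to C7 and to C8. C7 carries a hydrogen and a cyanomethyl group, and it is a stereocentre. C8 is a plain methylene. Between them sit C2 and C5, the two carbons of the ring double bond, with C2 bonded to C7 and C5 bonded to C8.

Here we have a fork. One way is `N#CC[C@@H:7]1[CH:2]=[CH:5][CH2:8][S:1]1(=O)=O>>N#CC/[CH:7]=[CH:2]/[CH:5]=[CH2:8].O=[S:1]=O`, and the other is `N#CC[C@H:7]1[CH:2]=[CH:5][CH2:8][S:1]1(=O)=O>>N#CC/[CH:7]=[CH:2]\[CH:5]=[CH2:8].O=[S:1]=O`. The two starting structures, `N#CC[C@@H:7]1[CH:2]=[CH:5][CH2:8][S:1]1(=O)=O` and `N#CC[C@H:7]1[CH:2]=[CH:5][CH2:8][S:1]1(=O)=O`, have the same connectivity, with C7 drawn in opposite senses. They are mirror images, and either enantiomer can take either path. On both paths the same bonds change. C7-S1 breaks, C8-S1 breaks, C7-C2 rises to a double bond, C5-C8 rises to a double bond, and C2-C5 drops to a single bond. The paths differ in the geometry of the product's C7-C2 double bond, and that gives them their names, the E-alkene path and the Z-alkene path.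

What should we look for at the fork? The forecaster reasoned that the two ring carbons bound to sulfur would rotate as those bonds lengthen. It reasoned that the cyanomethyl group on C7 would swing outward on the way to the E-alkene and inward on the way to the Z-alkene. The forecaster expected that the inward group would press on the hydrogen of C5 while sulfur was still partly attached, but it mistook the hydrogen: that one points away, and the group would face the inward hydrogen of C8. The forecaster judged that the cyano group would act merely as a primary alkyl substituent, and that the outward mode would carry no such burden. The forecaster expected that the E-alkene path would have the lower barrier, by the amount a primary alkyl group should cost when forced inward.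

For the energies on the board, energies are given in electronic energy at ωB97M-V/def2-TZVP//B3LYP-D3(BJ)/def2-SVP in the gas phase, unless something else is named, and a barrier is counted from the reactant at its lowest located minimum. Concerning the two barriers, the blind forecast that the E-alkene path would have the lower barrier holds: the barrier in electronic energy above the reactant at its lowest located minimum at ωB97M-V/def2-TZVP//B3LYP-D3(BJ)/def2-SVP in the gas phase on the Z-alkene path, 40.0 kcal/mol, is higher than that on the E-alkene path, 34.2 kcal/mol. The blind forecast of 3.0 kcal/mol for the gap by which the E-alkene path would lie below the other, both barriers taken in electronic energy above the reactant at its lowest located minimum at ωB97M-V/def2-TZVP//B3LYP-D3(BJ)/def2-SVP in the gas phase, came out 2.8 kcal/mol too small. In the calculation, the E-alkene path is favoured over the Z-alkene path, of the paths computed, and the barrier in electronic energy above the reactant at its lowest located minimum at ωB97M-V/def2-TZVP//B3LYP-D3(BJ)/def2-SVP in the gas phase of the E-alkene path lies 5.8 kcal/mol below that of the Z-alkene path.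

Now let us walk each path to its saddle point and look at the bonds to sulfur. By bond order is meant the Wiberg bond order in the IAO basis, at B3LYP-D3(BJ)/def2-SVP. The transition state is central in both paths. The optimised structure on the E-alkene path has C7-S1 at 2.24 Å and C8-S1 at 2.41 Å at the E-alkene transition state, and C7-S1 has covered 49% of the way to its product bond order. On the Z-alkene path the optimised structure has C7-S1 at 2.33 Å and C8-S1 at 2.39 Å at the Z-alkene transition state, and C7-S1 has covered 56% of the way to its product bond order. We start with the methylene end across the two paths: the two paths are about the same in the C8-S1 distance and the share of its change in bond order that C8-S1 has made, all at the transition state. That leaves C7-S1 on the board. Written as distances, C7-S1 at the E-alkene transition state, 2.24 Å, is shorter than that bond at the Z-alkene transition state, 2.33 Å. On the bond-order scale, the share of its change in bond order that C7-S1 has made at the E-alkene transition state, 49%, is smaller than that at the Z-alkene transition state, 56%.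

The product side of each path is still open, with the diene and sulfur dioxide as separate molecules. The reaction energy in electronic energy between the separate, relaxed molecules of the two sides at ωB97M-V/def2-TZVP//B3LYP-D3(BJ)/def2-SVP in the gas phase on the Z-alkene path, 17.5 kcal/mol, is higher than that on the E-alkene path, 15.3 kcal/mol. One more pair of barriers belongs beside these numbers. The barrier in electronic energy above the reactant at its lowest located minimum at B3LYP-D3(BJ)/def2-SVP in the gas phase on the E-alkene path, 21.1 kcal/mol, is lower than that on the Z-alkene path, 25.0 kcal/mol.

What about the C7-S1 distance at the transition state: does it go along with the barrier? In this pair the lower barrier in electronic energy above the reactant at its lowest located minimum at ωB97M-V/def2-TZVP//B3LYP-D3(BJ)/def2-SVP in the gas phase goes with the shorter C7-S1 distance at the transition state.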